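`CC(C)[C:8]#[N+:7][O-:9].c1cncc([C:6]#[CH:4])c1>>CC(C)[c:8]1[n:7][o:9][cH:4][c:6]1-c1cccnc1`

`CC(C)[C:8]#[N+:7][O-:9].FC(F)(F)[C:6]#[CH:4]>>CC(C)[c:8]1[n:7][o:9][cH:4][c:6]1C(F)(F)F`

Read from left to right, both reactions drawn here are of one class: each is a 1,3-dipolar cycloaddition of a nitrile oxide to an alkyne.

One swap separates the two drawings: the group on C6 is a pyridine ring, joined through a ring carbon, in the 3-pyridyl member, and a carbon bearing three fluorines in the trifluoromethyl member. Everything else is shared. The nitrile oxide is the same molecule in both: an isopropyl group on C8, then the chain C8, N7, O9, with a formal plus charge on N7 and a formal minus charge on O9. The alkyne partner is terminal: C6 is triple-bonded to C4, and C4 carries a hydrogen. Two bonds form in each reaction, C8-C6 and O9-C4. No bond breaks outright in the drawing: C8-N7 and C6-C4, triple in the reactants, stand as double bonds in the product. The changed group sits directly on a reacting atom, C6, which takes the new bond to C8. Each product is an isoxazole, a five-membered ring running C8, N7, O9, C4, C6, with no formal charges. The isopropyl group stays on C8, the changed group stays on the neighbouring C6, and C4 keeps its hydrogen.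

The geometries come from B3LYP-D3(BJ)/def2-SVP for both levels; the numbers compared are electronic energies in the gas phase; gaps of 1.0 kcal/mol or less are left uncalled; the zero of both barriers is the separated molecules. The barriers at B3LYP-D3(BJ)/def2-SVP are 9.9 kcal/mol for the 3-pyridyl member and 4.7 kcal/mol for the trifluoromethyl member: the two lie 5.2 kcal/mol apart, and the trifluoromethyl member has the lower barrier. At ωB97M-V/def2-TZVP the barrier is 14.0 kcal/mol for the 3-pyridyl member and 9.5 kcal/mol for the trifluoromethyl member: the trifluoromethyl member has the lower barrier, by 4.5 kcal/mol. Between B3LYP-D3(BJ)/def2-SVP and ωB97M-V/def2-TZVP the two barriers move by +4.1 kcal/mol (the 3-pyridyl member) and +4.8 kcal/mol (the trifluoromethyl member); the gap between the two, counted as the trifluoromethyl member's barrier less the 3-pyridyl member's, changes from -5.2 kcal/mol to -4.5 kcal/mol, by 0.7 kcal/mol. Taking the counted pairs of the class together, 342 pairs of 234 reactions, a single barrier moves by a median of 4.2 kcal/mol, the gap of a pair by a median of 0.3 kcal/mol, signs left aside; eight of ten gaps stay within 0.9 kcal/mol; taken over the 180 pairs whose gap is called at B3LYP-D3(BJ)/def2-SVP: the same order at ωB97M-V/def2-TZVP in 155, the other order in none, too close to call in 25; this pair is one of those counted. If a further pair of this class is in question, take the gap at B3LYP-D3(BJ)/def2-SVP as the estimate of the gap at ωB97M-V/def2-TZVP, usually to within 0.9 kcal/mol; a barrier by itself moves by 4.2 kcal/mol in the median, at least twice as far as a gap (0.3 kcal/mol); what is counted is what the change of level does to a pair's gap, not the error of either level. Here the gap moves by 0.7 kcal/mol, which is within the allowance of 0.9 kcal/mol; the trifluoromethyl member has the lower barrier at B3LYP-D3(BJ)/def2-SVP and at ωB97M-V/def2-TZVP alike: the order holds.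

How often such an estimate holds was counted on some computed cases of the class; for further cases it may hold less often.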